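Question: in `C[C:1](C)=[C:7]=O.CC(=O)N(C)[C:6]#[C:3]C(F)(F)F>>CC(=O)N(C)[C:6]1=[C:3](C(F)(F)F)[C:7](=O)[C:1]1(C)C`, which bonds have to be made and broken, and what barrier does the step have? As drawn, from left to right, this step is a [2+2] cycloaddition of a ketene with an alkyne to a cyclobutenone.

Two bonds have to be made, C1-C6 and C7-C3. The two bonds that give up order stay in place: C1-C7 drops to a single bond, and C3-C6 goes from a triple bond to a double bond.

The ketene is `C[C:1](C)=[C:7]=O`. Its C1 bears two methyl groups and is joined by a double bond to C7. C7 has no substituent beyond C1 and its oxygen, to which it also holds a double bond, and so it stands at the centre of two adjacent double bonds.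

The alkyne is `CC(=O)N(C)[C:6]#[C:3]C(F)(F)F`, and its two ends differ. C6 bears a nitrogen atom, which in turn carries a methyl group and an acetyl group. C3 bears a trifluoromethyl group. Neither alkyne carbon bears a hydrogen atom.

The pairing of the atoms is fixed by the drawn product: C1, the carbon with the two methyl groups, bonds to C6, the carbon with the nitrogen, while C7, the carbon with the oxygen, bonds to C3, the carbon with the trifluoromethyl group.

What is new in the product is a four-membered carbon ring, running C1, C7, C3, C6 and back to C1. It holds a ketone at C7, a ring double bond between C3 and C6, and a fully substituted carbon at C1. The acetyl group, the methyl group on nitrogen and the trifluoromethyl group stay intact.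

On geometries from B3LYP-D3(BJ)/def2-SVP throughout: electronic energies in the gas phase, with barriers from the separated molecules. This step's barrier is 12.2 kcal/mol at B3LYP-D3(BJ)/def2-SVP and 18.5 kcal/mol at ωB97M-V/def2-TZVP: it moves by +6.3 kcal/mol. The class's own record, 51 steps computed alike: a median move of +6.7 kcal/mol, eight of ten from +5.7 kcal/mol to +7.8 kcal/mol: this step lies inside that span. Add the class's median to a barrier at B3LYP-D3(BJ)/def2-SVP: in eight of ten or more of these steps the sum lay within 1.1 kcal/mol of the barrier at ωB97M-V/def2-TZVP; on a next step of the class allow for as much. This step's own sum, 18.9 kcal/mol, misses its barrier at ωB97M-V/def2-TZVP by 0.4 kcal/mol: within the allowance; taken as it is, the barrier at B3LYP-D3(BJ)/def2-SVP misses that at ωB97M-V/def2-TZVP by 6.3 kcal/mol; this step is itself among the 51 steps counted.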